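Both members are enol acetates of one skeleton, and the amino member `C[C:6](=O)[O:5][C:9](N)=[C:3](C)C` stands beside the methyl member `C[C:6](=O)[O:5][C:9](C)=[C:3](C)C`. In each reactant the acetyl carbon C6 is bonded to the oxygen O5, O5 is bonded to C9, and C9 is doubly bonded to C3, which bears two methyl groups. The products are `C[C:6](=O)[C:3](C)(C)[C:9](N)=[O:5]` and `C[C:6](=O)[C:3](C)(C)[C:9](C)=[O:5]`. Set against the reactant, the product shows that C6-C3 forms and C6-O5 breaks. The four atoms C6, O5, C9 and C3 make up the ring of the transition state. The varied group sits on C9. That atom belongs to the ring and is the direct neighbour of both O5 and C3, while it takes no part in the forming or the breaking bond.

From the structures the forecaster reasoned that C3 attacks C6 as the nucleophilic end of the double bond. It reasoned that the lone pair on nitrogen would push electron density toward C3 and make it the better nucleophile. The same donation was expected to stabilise positive charge building on C9 as O5 draws density away. The forecaster argued that amide-like delocalisation would be at work at the saddle point, and that the double bond to C3 would cost less to weaken. A methyl group was thought to offer only weak support. All effects should point one way, and the forecaster concluded that the amino member would have the lower barrier by a definite margin.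

For the energies, energies are given in electronic energy at B3LYP-D3/TZVP in the gas phase, unless something else is named, and a barrier is counted from the reactant as the data set optimised it on its own. The energies are the RGD1 data set's own, at B3LYP-D3/TZVP; the set assigned each saddle point to its reaction with a trained classifier and reports no path followed from any of them at a DFT level; bond orders and charges are ours, at B3LYP-D3(BJ)/def2-SVP on the data set's geometries. On the two barriers: the blind forecast that the amino member would have the lower barrier holds: the barrier in electronic energy at B3LYP-D3/TZVP in the gas phase (above the reactant as the data set optimised it on its own) for the methyl member, 47.1 kcal/mol, is higher than that for the amino member, 32.8 kcal/mol. The calculation gives the difference directly: the barrier in electronic energy at B3LYP-D3/TZVP in the gas phase (above the reactant as the data set optimised it on its own) of the amino member lies 14.3 kcal/mol below that of the methyl member. On the size of that gap: the blind forecast of 6.0 kcal/mol for the gap by which the amino member would lie below the other, both barriers taken in electronic energy at B3LYP-D3/TZVP in the gas phase (above the reactant as the data set optimised it on its own), came out 8.3 kcal/mol too small.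

Next come the two saddle points, bond by bond. O5 is bonded to C9, and the bond to ask about is C6-O5: C6-O5 at the transition state of the methyl member, 1.74 Å, is longer than that bond at the transition state of the amino member, 1.68 Å. For the forming bond the calculation gives C6-C3 measuring 2.13 Å at the transition state of the amino member, and beside it stands C6-C3 measuring 2.10 Å at the transition state of the methyl member. For the extent of change, the bond orders are of Wiberg's kind, in the IAO basis, at B3LYP-D3(BJ)/def2-SVP on the data set's geometries. On how far the two bonds have come: the mean share of their change in bond order that the two forming and breaking bonds have made at the transition state of the methyl member, 46%, and that at the transition state of the amino member, 41%, are about the same. On the position of the saddle point, the transition state is central in both members. On how evenly the bonds change: the synchronicity at the transition state of the amino member, 0.93, is larger than that at the transition state of the methyl member, 0.87. The product sides remain: the reaction energy in electronic energy at B3LYP-D3/TZVP in the gas phase (between the molecules of the two sides, each as the data set optimised it on its own) for the methyl member, -2.3 kcal/mol, is higher than that for the amino member, -17.3 kcal/mol.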